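The acetyl member: `CC(=O)[N-:5]/[N+:7](C)=[N:9]/C.C[C:3]#[C:4]Br>>CC(=O)[N:5]1[N:7](C)[N:9](C)[C:3](C)=[C:4]1Br`. The methyl member: `C/[N:9]=[N+:7](\C)[N-:5]C.C[C:3]#[C:4]Br>>C[N:9]1[N:7](C)[N:5](C)[C:4](Br)=[C:3]1C`. The two reactions shown share their class: either one, taken from left to right as drawn, is a 1,3-dipolar cycloaddition of an azimine to an alkyne.

One swap separates the two: N5 carries an acetyl group in the acetyl member and a methyl group in the methyl member. Left-hand side, in both: two separate molecules. One is the azimine, with N5, N7 and N9 in a row, a formal negative charge on N5, a formal positive charge on N7, and a methyl group on each of N7 and N9. The other is the alkyne, with a methyl group on C3 and bromine on C4. Right-hand side, in both: one molecule, a ring of five atoms (N5, N7, N9, C3, C4) with no formal charges. Two bonds form, both single: N9-C3 forms, and N5-C4 forms. No bond is gone outright. N9-N7 drops to a single bond, and C3-C4 drops to a double bond. The swapped group sits directly on N5 on both sides, on the negatively charged nitrogen of the chain at the left and on a ring nitrogen at the right. N5 is one of the two atoms of the azimine that gain a new bond, its partner being C4.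

A reaction energy is, for both members, the difference between the separate, relaxed molecules of the two sides, left-hand side subtracted from right-hand side; in the solvent model no structure is relaxed again: reactants and products stand as optimised in the gas phase; the four reaction energies are electronic energies, computed at B3LYP-D3(BJ)/def2-SVP; lower means more negative or less positive, and a lower member is named only where the two differ by more than 1.0 kcal/mol. For the reaction energy in the gas phase the calculation returns -66.9 kcal/mol for the acetyl member and -57.9 kcal/mol for the methyl member: the acetyl member is lower in reaction energy by 9.0 kcal/mol. The acetyl member's reaction energy in a conductor-like polarizable continuum model of acetonitrile amounts to -61.1 kcal/mol, the methyl member's to -53.1 kcal/mol: the acetyl member is lower in reaction energy by 8.0 kcal/mol. The methyl member's reaction energy less the acetyl member's equals the energy of an exchange on paper, in which the methyl member's reaction runs forwards and the acetyl member's backwards. As the medium changes, the acetyl member's reaction energy shifts by +5.8 kcal/mol, the methyl member's by +4.8 kcal/mol; with its sign, the difference is +9.0 kcal/mol before and +8.0 kcal/mol after the change, 1.0 kcal/mol apart. The count for this class covers 570 pairs built from 377 reactions: a pair's difference changes by a median of 1.4 kcal/mol, against 6.7 kcal/mol for a reaction energy alone, both as sizes; in eight pairs out of ten the change is 3.1 kcal/mol or less; for the 447 pairs that can be ranked in the gas phase, the ranking in the conductor-like model of acetonitrile is the same in 399, reversed in 4 and too close to call in 44; this pair was itself counted. For a pair of the class that was not counted, take the difference as it stands in the gas phase and use that value in the conductor-like model of acetonitrile: eight pairs out of ten stay within 3.1 kcal/mol; the lower member stays the lower in 399 of 447 pairs that can be ranked; the 1.4 kcal/mol of a difference compares with 6.7 kcal/mol for a reaction energy on its own: at least double; whether the continuum model is right in itself, these counts do not say. The rule, applied to this pair, misses by 1.0 kcal/mol, within the 3.1 kcal/mol allowed; the ranking is the same both times: the acetyl member lies lower in the gas phase and in the conductor-like model of acetonitrile.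

How often such an estimate holds was counted on some computed cases of the class; for further cases it may hold less often.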